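`Clc1cccc([S@@:7](=[O:4])[S:3][CH:5]2CCCC2)c1`

Start with the ring of five reacting atoms at the saddle point of this step: H5, O4, S7, S3 and C5. Which structures do these atoms belong to? Here is the reaction as drawn: `Clc1cccc([S@@:7](=[O:4])[S:3][CH:5]2CCCC2)c1>>Clc1cccc([S:7][OH:4])c1.C1CC[C:5](=[S:3])C1`.

As drawn, from left to right, this step is a syn elimination of a thiosulfinate over five centres, giving a thiocarbonyl compound and a sulfenic acid.

Now read the reactant atom by atom. H5 is bonded to C5, a carbon of the cyclopentane ring. C5 is bonded to S3, S3 to S7, and S7 carries O4 and the chlorophenyl ring. What must change? H5-O4 forms, H5-C5 breaks and S3-S7 breaks. C5-S3 rises to a double bond, and S7-O4 drops to a single bond.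

The saddle point and the minima on both sides were optimised at B3LYP-D3(BJ)/def2-SVP in gas phase. All other levels here are single points on those geometries. So you have two open questions. How high is the barrier at each level? And by how much does each number differ from the one at the geometry's own level?

Unless something else is named, barriers are counted from the reactant at its lowest located minimum and given in electronic energy, in the gas phase, at B3LYP-D3(BJ)/def2-SVP. Begin at home: the calculation finds a barrier of 16.4 kcal/mol in electronic energy above the reactant at its lowest located minimum at B3LYP-D3(BJ)/def2-SVP in the gas phase.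

Now the single points, one level after another. The first of them gives a barrier of 21.8 kcal/mol in electronic energy above the reactant at its lowest located minimum at M06-2X/6-311+G(d,p)//B3LYP-D3(BJ)/def2-SVP in the gas phase. Swap the basis set and you have a barrier of 27.2 kcal/mol in electronic energy above the reactant at its lowest located minimum at M06-2X/def2-TZVP//B3LYP-D3(BJ)/def2-SVP in the gas phase. The next pair opens with a barrier of 20.2 kcal/mol in electronic energy above the reactant at its lowest located minimum at ωB97X-D/def2-SVP//B3LYP-D3(BJ)/def2-SVP in the gas phase. Its partner gives a barrier of 29.2 kcal/mol in electronic energy above the reactant at its lowest located minimum at ωB97X-D/def2-TZVP//B3LYP-D3(BJ)/def2-SVP in the gas phase. The last level in the series gives a barrier of 29.4 kcal/mol in electronic energy above the reactant at its lowest located minimum at ωB97M-V/def2-TZVP//B3LYP-D3(BJ)/def2-SVP in the gas phase.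

What about the balance between the two sides of the reaction? At home you have a reaction energy that comes to 9.3 kcal/mol in electronic energy between the separate, relaxed molecules of the two sides at B3LYP-D3(BJ)/def2-SVP in the gas phase. The first pair of single points gives a reaction energy that comes to 4.0 kcal/mol in electronic energy between the separate, relaxed molecules of the two sides at M06-2X/6-311+G(d,p)//B3LYP-D3(BJ)/def2-SVP in the gas phase and a reaction energy that comes to 12.6 kcal/mol in electronic energy between the separate, relaxed molecules of the two sides at M06-2X/def2-TZVP//B3LYP-D3(BJ)/def2-SVP in the gas phase. The second pair gives a reaction energy that comes to 6.2 kcal/mol in electronic energy between the separate, relaxed molecules of the two sides at ωB97X-D/def2-SVP//B3LYP-D3(BJ)/def2-SVP in the gas phase and a reaction energy that comes to 15.1 kcal/mol in electronic energy between the separate, relaxed molecules of the two sides at ωB97X-D/def2-TZVP//B3LYP-D3(BJ)/def2-SVP in the gas phase. The last level gives a reaction energy that comes to 14.9 kcal/mol in electronic energy between the separate, relaxed molecules of the two sides at ωB97M-V/def2-TZVP//B3LYP-D3(BJ)/def2-SVP in the gas phase.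

Back to the barrier, and to the second question: what is each shift? Take the levels in the same order. First, going from B3LYP-D3(BJ)/def2-SVP to M06-2X/6-311+G(d,p)//B3LYP-D3(BJ)/def2-SVP, in electronic energy in the gas phase, raises the barrier, counted from the reactant at its lowest located minimum, by 5.4 kcal/mol. Second, going from B3LYP-D3(BJ)/def2-SVP to M06-2X/def2-TZVP//B3LYP-D3(BJ)/def2-SVP, in electronic energy in the gas phase, raises the barrier, counted from the reactant at its lowest located minimum, by 10.8 kcal/mol. Moving to the next pair, going from B3LYP-D3(BJ)/def2-SVP to ωB97X-D/def2-SVP//B3LYP-D3(BJ)/def2-SVP, in electronic energy in the gas phase, raises the barrier, counted from the reactant at its lowest located minimum, by 3.8 kcal/mol. With its partner, going from B3LYP-D3(BJ)/def2-SVP to ωB97X-D/def2-TZVP//B3LYP-D3(BJ)/def2-SVP, in electronic energy in the gas phase, raises the barrier, counted from the reactant at its lowest located minimum, by 12.8 kcal/mol. Finally, going from B3LYP-D3(BJ)/def2-SVP to ωB97M-V/def2-TZVP//B3LYP-D3(BJ)/def2-SVP, in electronic energy in the gas phase, raises the barrier, counted from the reactant at its lowest located minimum, by 13.0 kcal/mol.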